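The first thing the forecaster pictured was a linear unit with an aryl-bearing carbon at one end and sulfur at the other. The step as drawn is `Fc1ccc([C:9]#[N+:4][S-:2])cc1.CS[CH:8]=[CH2:6]>>CS[C@H:8]1[C:9](c2ccc(F)cc2)=[N:4][S:2][CH2:6]1`. As drawn, from left to right, this step is a 1,3-dipolar cycloaddition of a nitrile sulfide to an alkene. Partner A is `Fc1ccc([C:9]#[N+:4][S-:2])cc1`, which bears S2, N4 and C9, and partner B is `[CH2:6]=[CH:8]SC`, which bears C6 and C8.

Read off the drawing, two bonds form, C9-C8 and S2-C6. The alkene bond C8-C6 drops to a single bond, and C9-N4 goes from a triple to a double bond. The methylthio group stands on C8, and the aryl ring stands on C9. The product carries a five-membered ring. Its atoms run in turn through C9, N4, S2, C6 and C8.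

The forecaster reasoned that the methylthio lone pair would raise the electron density mainly at C6. That carbon would then have preferred to reach the electrophilic carbon of the dipole, and the sulfur end would have preferred C8. The forecaster judged both drawn pairings to be mismatched. It expected a further cost from bringing C9 up to the substituted carbon C8. The forecaster concluded that the barrier should lie above that of the ideal pairing. It reasoned that a reactive dipole would lose little stabilisation on bending, and that this would limit the cost. The forecaster argued that large and soft sulfur would leave S2-C6 considerably longer than C9-C8 at the transition state. It expected both bonds to be incompletely formed at that point, with the pi systems still largely intact. The forecaster concluded that the transition state should lie early on the reaction coordinate.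

With the structures read, the energies can enter: barriers are counted from the separated molecules; unless something else is named they are given in electronic energy, in the gas phase, at B3LYP-D3(BJ)/def2-TZVP//B3LYP-D3(BJ)/def2-SVP. For the whole step the calculation arrives at a reaction energy in electronic energy between the separate, relaxed molecules of the two sides at B3LYP-D3(BJ)/def2-TZVP//B3LYP-D3(BJ)/def2-SVP in the gas phase that comes to -40.1 kcal/mol. The climb itself comes out as a barrier in electronic energy above the separated molecules at B3LYP-D3(BJ)/def2-TZVP//B3LYP-D3(BJ)/def2-SVP in the gas phase that comes to 9.3 kcal/mol. The blind forecast of 14.0 kcal/mol for the barrier in electronic energy above the separated molecules at B3LYP-D3(BJ)/def2-TZVP//B3LYP-D3(BJ)/def2-SVP in the gas phase was 4.7 kcal/mol too high.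

The frontier orbitals of the two partners come next. Partner A has the HOMO of partner A at -5.8 eV at B3LYP-D3(BJ)/def2-SVP and the LUMO of partner A at -2.0 eV at B3LYP-D3(BJ)/def2-SVP. Partner B has the HOMO of partner B at -5.9 eV at B3LYP-D3(BJ)/def2-SVP and the LUMO of partner B at 0.3 eV at B3LYP-D3(BJ)/def2-SVP. The gap from the HOMO of partner A to the LUMO of partner B at B3LYP-D3(BJ)/def2-SVP, 6.1 eV, is larger than the gap from the HOMO of partner B to the LUMO of partner A at B3LYP-D3(BJ)/def2-SVP, 3.9 eV.

The distances of the ring-forming atoms are the next question. Concerning the new carbon-carbon bond, the calculation sets a C9-C8 distance of 1.53 Å at the product end of the path beside a C9-C8 distance of 2.28 Å at the transition state. The forecast of 2.20 Å for C9-C8 was 0.08 Å too short, which counts as a hit. On the sulfur side stand an S2-C6 distance of 1.85 Å at the product end of the path and an S2-C6 distance of 2.65 Å at the transition state. The forecast of 2.55 Å for S2-C6 was 0.10 Å too short, which counts as a hit.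

A second measure of the same structure is electronic. By bond order is meant the Wiberg bond order in the IAO basis, by charge the IAO charge, at B3LYP-D3(BJ)/def2-SVP. In these terms the two forming bonds show a C9-C8 bond order of 0.28 at the transition state and an S2-C6 bond order of 0.30. C9-C8 has made 29% of its change in bond order, and S2-C6 has made 30% of its change in bond order. S2-C6 and C9-C8 are about equally far along at the transition state. The two forming bonds have made 29% of their change in bond order on average at the transition state. The other two bonds in play show a C9-N4 bond order of 2.12 and a C8-C6 bond order of 1.63. On the side of the charges, partner A has given up 0.03 e of charge at the transition state, and partner B has taken up 0.03 e of charge at the transition state. The sulfur atom S2 carries a charge of -0.11 e on S2 at the reactant end of the path and a charge of 0.05 e on S2 at the transition state. The path runs in one stage. For the position of the saddle point along the path, the blind forecast that the transition state would be early holds: the saddle point is early. B3LYP-D3(BJ)/def2-TZVP puts this step's reaction energy too high: on the same geometries ωB97M-V/def2-TZVP gives -51.0 kcal/mol.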